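Which of the two new ring bonds leads the way when the two molecules below combine? The step is drawn as `N#CC[C:1]#[N+:4][S-:3].C/[CH:8]=[N:2]/c1ccc(Cl)cc1>>C[C@@H:8]1[C:1](CC#N)=[N:4][S:3][N:2]1c1ccc(Cl)cc1`. The step drawn here, read from left to right, is a 1,3-dipolar cycloaddition of a nitrile sulfide to an imine. This way round is computed here as a rival to the other one; whether partners of these two kinds take it in an experiment is not said here. In the drawing, partner A is `N#CC[C:1]#[N+:4][S-:3]`, which bears C1, S3 and N4, and partner B is `C/[CH:8]=[N:2]/c1ccc(Cl)cc1`, which bears N2 and C8. C1 carries a methylene group with a cyano group on it, and S3 is the terminal atom, bonded to N4 alone. C8 bears a methyl group and a hydrogen, and N2 bears a chlorophenyl ring. Two bonds form, C1-C8 and S3-N2. The triple bond C1-N4 is drawn double in the product, and C8-N2 drops to a single bond. The product, `C[C@@H]1C(CC#N)=NSN1c1ccc(Cl)cc1`, holds a five-membered ring with sulfur and two nitrogens in it.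

What separates the reacting atoms at the saddle point? The optimised structure has C1-C8 at 2.09 Å and S3-N2 at 2.76 Å at the transition state. For comparison, the finished ring has C1-C8 at 1.54 Å at the product end of the path and S3-N2 at 1.77 Å. Distances alone leave open how far each bond has come. By bond order is meant the Wiberg bond order in the IAO basis, by charge the IAO charge, at B3LYP-D3(BJ)/def2-SVP. On that measure, C1-C8 stands at 38% of its change in bond order at the transition state, while S3-N2 stands at 23% of its change in bond order. Along the path C1-C8 changes before S3-N2. The motion across the saddle point has a single imaginary frequency of 401i cm-1, and in that mode C1-C8 makes up 92% of the stretching of the two forming bonds in the imaginary mode. Where on the path does this point lie, and does anything stand between the two ends? The saddle point is early, and the path runs in one stage.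

Which partner gives up electrons on the way there? Partner A has given up 0.04 e of charge at the transition state, and partner B has taken up 0.04 e of charge at the transition state. The terminal sulfur of partner A shows a charge of -0.09 e on S3 at the reactant end of the path, next to a charge of 0.13 e on S3 at the transition state.

How high is the climb? Barriers are counted from the complex of the two partners; unless something else is named they are given in free energy (low modes after Grimme, 1 atm), in the gas phase, at ωB97X-D/def2-TZVP//B3LYP-D3(BJ)/def2-SVP. The climb comes out as a barrier in free energy (low modes after Grimme, 1 atm) above the complex of the two partners at ωB97X-D/def2-TZVP//B3LYP-D3(BJ)/def2-SVP in the gas phase that comes to 25.5 kcal/mol. What does it cost to bend each partner into its shape at the saddle point? The electronic distortion energy of partner B at B3LYP-D3(BJ)/def2-SVP in the gas phase, 8.1 kcal/mol, is smaller than that of partner A, 16.6 kcal/mol. The balance against the attraction between the two is plain from the separated molecules: the 16.6 kcal/mol of electronic energy to distort partner A, the 8.1 kcal/mol of electronic energy to distort partner B and the electronic interaction energy of -18.8 kcal/mol between them add up to the barrier of 5.9 kcal/mol in electronic energy above the separated molecules at B3LYP-D3(BJ)/def2-SVP in the gas phase. Where does the step end? The path closes with a -22.2 kcal/mol reaction energy in free energy (low modes after Grimme, 1 atm) between the minima at the two ends of the path at ωB97X-D/def2-TZVP//B3LYP-D3(BJ)/def2-SVP in the gas phase.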